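Two bonds have to be made and one broken in `C=[C:9](C/[C:7](O)=[CH:5]\N)[NH:2]C>>C=[C:9]1C[C:7](O)([NH:2]C)[CH:5]1N`: C9-C5 and N2-C7 form, N2-C9 breaks, and C7-C5 drops to a single bond. Check that against the drawing, atom by atom. On the left, C9 carries a methylene end, the methylamino nitrogen N2 and a chain carbon that is bonded to C7. C7 carries a hydroxyl group and is double-bonded to C5, and C5 carries an amino group. On the right, N2 is bonded to C7, which keeps its hydroxyl group, and C5 is joined to C9. The methylene end stays on C9 and the amino group stays on C5. Read off the right-hand drawing, the product holds a four-membered ring made of carbon alone. At the transition state the reacting atoms C9, N2, C7 and C5 form a ring of four atoms. A drawing settles the bookkeeping; the path has to come from the calculation.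

Two conventions, then. Unless something else is named, an energy here is an electronic energy at B3LYP-D3(BJ)/def2-SVP in the gas phase, and a barrier is counted from the minimum at the reactant end of the path. Further, the charges are IAO charges and the bond orders are of Wiberg's kind, in the IAO basis.

Start with N2: how far does it stand from C7 and from C9? 25% into the stretch of the path in which the bonds change, the electronic energy at B3LYP-D3(BJ)/def2-SVP in the gas phase stands at 71.1 kcal/mol above the minimum at the reactant end of the path; C9-C5 is 2.58 Å long (bond order 0.04), N2-C7 is 1.90 Å long (0.31), N2-C9 is 1.47 Å long (0.96).

Where does the transition state lie? The transition state lies at 62% of the stretch of the path in which the bonds change. How high does that saddle point stand? The calculation finds a 96.8 kcal/mol barrier in electronic energy above the minimum at the reactant end of the path at B3LYP-D3(BJ)/def2-SVP in the gas phase. Beside it stands a 92.3 kcal/mol barrier in electronic energy above the minimum at the reactant end of the path at ωB97M-V/def2-TZVP//B3LYP-D3(BJ)/def2-SVP in the gas phase. How far have the bonds come there, on a fair count? Judged by how far the bond changes have come at the transition state, 55% on average (under 40% early, over 60% late), the transition state is central; the per cent of the stretch says where it lies on the way, which is another measure.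

Do the two new bonds, N2-C7 and C9-C5, change at one time, or one after the other? Along the path C9-C5 lags behind N2-C7. At what point of the stretch does each pass its midpoint? N2-C7 reaches half of its change at 34% of the stretch of the path in which the bonds change, and C9-C5 reaches half of its change at 62% of that stretch.

And the bond that must break: in what order do N2-C7 and N2-C9 change? Along the path N2-C7 changes before N2-C9. Where does N2-C9 pass its own midpoint? N2-C9 reaches half of its change at 70% of the stretch of the path in which the bonds change. Which of the two bonds at N2 is further along at the transition state? N2-C7 is further along than N2-C9 at the transition state. Along the path the bonds change in one stage.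

Now look at C9, which has to give up N2 and take on C5. 100% into the stretch of the path in which the bonds change, the electronic energy at B3LYP-D3(BJ)/def2-SVP in the gas phase stands at 52.1 kcal/mol above the minimum at the reactant end of the path; C9-C5 is 1.58 Å long (bond order 0.95), N2-C7 is 1.45 Å long (0.96), N2-C9 is 2.16 Å long (0.08). One caution: the point at 100% of that stretch is not the path's end: its energy stands 35.5 kcal/mol above the minimum at the product end of the path. The path as a whole carries a 16.6 kcal/mol reaction energy in electronic energy between the minima at the two ends of the path at B3LYP-D3(BJ)/def2-SVP in the gas phase.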